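The forecaster could see the two drawn structures, the list of bonds that change, and the level and medium of the calculation; no energy, no length and no bond order was available to it. The reactant is `C/[C:5](C(=O)O)=[CH:2]\[CH:7](C)[CH:8]=O` and the product is `C[C:5](C(=O)O)([CH:8]=O)/[CH:2]=[CH:7]/C`. Read off these drawings, C8 is the carbon of the formyl group. It is bonded to C7 in the reactant and to C5 in the product. C7-C8 breaks and C5-C8 forms. C5-C2 drops to a single bond and C7-C2 rises to a double bond. C5 carries a methyl group and the carboxylic acid group throughout, and C7 carries a methyl group and a hydrogen atom. The reacting atoms C5, C2, C7 and C8 form a ring of four atoms at the transition state.

The forecaster reasoned that a carbon substituent migrating across a three-carbon allylic unit would be intrinsically difficult. It thought that the carbonyl group should make formyl a better migrant than an alkyl group. The forecaster argued that a strong carbon-carbon single bond would still have to be partly cleaved with only weak compensation from the new bond, so it expected a barrier above that of ordinary six-electron rearrangements. The forecaster judged that the product would give up the conjugation of the acid group with the double bond, and that its new quaternary carbon would cost further stability. It concluded that the saddle point should therefore lie past the midpoint. The forming bond was expected to be already fairly short there, and the breaking bond was expected to be stretched further.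

The geometry of the saddle point comes first. The optimised structure has a C5-C8 distance of 2.12 Å at the transition state, set against a C5-C8 distance of 1.53 Å at the product end of the path. The blind forecast of 2.10 Å for C5-C8 at the transition state is 0.02 Å shorter than the calculated value and counts as a hit. The bond from C8 to its old partner starts from a C7-C8 distance of 1.53 Å at the reactant end of the path, and the saddle point shows a C7-C8 distance of 2.13 Å at the transition state. For this second distance, the forecast of 2.25 Å for C7-C8 is 0.12 Å longer than the calculated value and counts as a hit.

The next question is how high the saddle point lies. On the convention of the energies, what follows is electronic energy at B3LYP-D3(BJ)/def2-SVP in the gas phase wherever nothing else is named, with each barrier counted from the minimum at the reactant end of the path. With other functionals applied to the same geometries, the calculation gives a 52.4 kcal/mol barrier in electronic energy above the minimum at the reactant end of the path at ωB97M-V/def2-TZVP//B3LYP-D3(BJ)/def2-SVP in the gas phase. A further functional yields a 49.9 kcal/mol barrier in electronic energy above the minimum at the reactant end of the path at M06-2X/def2-TZVP//B3LYP-D3(BJ)/def2-SVP in the gas phase. At the level of the geometry itself the result is a 48.3 kcal/mol barrier in electronic energy above the minimum at the reactant end of the path at B3LYP-D3(BJ)/def2-SVP in the gas phase. Against that number, the blind forecast of 46.0 kcal/mol for the barrier in electronic energy above the minimum at the reactant end of the path at B3LYP-D3(BJ)/def2-SVP in the gas phase lies 2.3 kcal/mol under the calculated value.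

What remains is how far the bonds have changed at the saddle point. On the terms used, by bond order is meant the Wiberg bond order in the IAO basis, by charge the IAO charge. For the new bond, C5-C8 has covered 31% of the way to its product bond order at the transition state. For the old one, C7-C8 has covered 69% of the way to its product bond order. As a mean, the two forming and breaking bonds have made 50% of their change in bond order on average. Concerning the position along the path, the blind forecast that the transition state would be late does not hold: the saddle point is central.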